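Let us begin with what the forecaster had in front of it: the structures, the bonds that change, the level and the medium, and no number from the calculation. No geometry of the transition state, no energy, no bond order. We write the step on the board: `CO[C@@:8]12[CH:9]=[CH:3][C@@H:6]([O:11][C:2]1=O)[CH:10]=[C:7]2SC>>CO[c:8]1[cH:9][cH:3][cH:6][cH:10][c:7]1SC.O=[C:2]=[O:11]`. As drawn, from left to right, this step is a retro-Diels-Alder loss of carbon dioxide from the bicyclic adduct of a 2-pyrone and an alkyne.

Let us read the left side slowly. The carbon ring holds six atoms: C8, C9, C3, C6, C10 and C7. C9-C3 and C7-C10 are drawn double. C8 bears the methoxy group and C7 bears the methylthio group. C2 carries the carbonyl oxygen and is joined to O11, and O11 is joined to C6, so a lactone bridge of two atoms spans C8 and C6. Two bonds break, C8-C2 and C6-O11. On the right stand a benzene ring, with the methoxy and methylthio groups on neighbouring carbons, and carbon dioxide, which takes C2, O11 and the carbonyl oxygen with it.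

Now the reasoning from those drawings alone. The forecaster reasoned that the bridge would give way to a conjugated ring and a very stable linear molecule, and it judged the driving force large. With such a driving force the transition state should lie toward the reactant side, with both breaking bonds only moderately stretched. The forecaster thought the two bonds might break out of step. Stretching C6-O11 should build negative charge on O11, shared with the carbonyl oxygen. Positive charge at C6 should spread across the dienyl system, with support from the methylthio group on C7. Stretching C8-C2 should instead place negative charge on the carbonyl carbon, and the forecaster judged that unfavourable. The forecaster concluded that C6-O11 should be noticeably the longer of the two, with C8-C2 only beginning to loosen. From there the forecaster inferred a value for the barrier and a length for each breaking bond, and it judged the transition state early.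

Let us keep the energies for the end of the board and take the geometry one bond at a time. We begin with C8-C2 measuring 1.57 Å at the reactant end of the path and C6-O11 measuring 1.47 Å. Next comes the transition state, where we find C8-C2 measuring 1.76 Å at the transition state. The forecast of 1.95 Å for C8-C2 is 0.19 Å longer than the calculated value. On the other side of the bridge the optimised structure has C6-O11 measuring 1.89 Å. The forecast of 2.15 Å for C6-O11 is 0.26 Å longer than the calculated value.

Lengths are one measure, and we want a second one. The bond orders are of Wiberg's kind, in the IAO basis and the charges are IAO charges, at B3LYP-D3(BJ)/def2-SVP. With that settled, the two breaking bonds carry a C8-C2 bond order of 0.64 at the transition state and a C6-O11 bond order of 0.47. C8-C2 has made 26% of its change in bond order, and C6-O11 has made 47% of its change in bond order. On average the two breaking bonds stand at 37% of their change in bond order. The blind forecast that the transition state would be early holds: this is an early transition state.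

What we want to know next is how the two breaking bonds stand against each other. At the transition state, C6-O11 is further along than C8-C2, and along the path C6-O11 changes before C8-C2. The path runs in one stage, with a synchronicity of 0.72 at the transition state. The motion across the top is our last look at these two bonds: the saddle point has a single imaginary frequency of 561i cm-1, and of the stretching of the two breaking bonds in the imaginary mode, C6-O11 makes up 61%.

Then the ring that is on its way to a benzene ring, and the bridge that is leaving it. The two bonds drawn double in the reactant stand at a C9-C3 bond order of 1.75 at the transition state and a C7-C10 bond order of 1.59. Around C6 the calculation has a C3-C6 bond order of 1.13 and a C6-C10 bond order of 1.19. Around C8 we read a C8-C9 bond order of 1.05 and a C8-C7 bond order of 1.03. Inside the departing bridge there is an O11-C2 bond order of 1.38.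

Now we can turn to the energies. What follows is electronic energy at ωB97M-V/def2-TZVP on geometries from B3LYP-D3(BJ)/def2-SVP in the gas phase wherever nothing else is named, with each barrier counted from the reactant at its lowest located minimum. For the overall step we have a -46.0 kcal/mol reaction energy in electronic energy between the separate, relaxed molecules of the two sides at ωB97M-V/def2-TZVP//B3LYP-D3(BJ)/def2-SVP in the gas phase. How high is the barrier on the way there? Let us first ask what a continuum around the molecule does to it. Going from the gas phase to a conductor-like polarizable continuum model of acetonitrile at B3LYP-D3(BJ)/def2-SVP, in electronic energy, lowers the barrier, counted from the reactant at its lowest located minimum, by 1.7 kcal/mol. Going from the gas phase to a conductor-like polarizable continuum model of toluene at B3LYP-D3(BJ)/def2-SVP, in electronic energy, moves the barrier, counted from the reactant at its lowest located minimum, by 0.9 kcal/mol, which counts as about the same. Now the height itself, method by method, with the geometries left as they stand. Keeping the structures of the saddle point and of the minima on both sides as B3LYP-D3(BJ)/def2-SVP gave them, the barrier in electronic energy above the reactant at its lowest located minimum in the gas phase is 11.4 kcal/mol at B3LYP-D3(BJ)/def2-SVP, 10.0 kcal/mol at B3LYP-D3(BJ)/def2-TZVP, 17.6 kcal/mol at M06-2X/6-31G(d), 14.8 kcal/mol at ωB97X-D/6-311+G(d,p) and 16.4 kcal/mol at ωB97M-V/def2-TZVP. The blind forecast of 24.0 kcal/mol for the barrier in electronic energy above the reactant at its lowest located minimum at ωB97M-V/def2-TZVP//B3LYP-D3(BJ)/def2-SVP in the gas phase lies 7.6 kcal/mol over the calculated value.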